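`c1ccc([C:1]#[N+:2][S-:9])cc1.c1coc([C:4]#[CH:3])c1>>c1ccc(-[c:1]2[n:2][s:9][cH:3][c:4]2-c2ccco2)cc1`

`c1ccc([C:1]#[N+:2][S-:9])cc1.C1CC1[C:4]#[CH:3]>>c1ccc(-[c:1]2[n:2][s:9][cH:3][c:4]2C2CC2)cc1`

As drawn, from left to right, either reaction is a 1,3-dipolar cycloaddition of a nitrile sulfide to an alkyne.

The single change between the two structures is the group on C4 of the alkyne: the 2-furyl member carries a 2-furyl group there, the cyclopropyl member a cyclopropyl group. The 2-furyl group is a ring of five atoms with one oxygen, attached through the carbon next to that oxygen; the cyclopropyl group is a ring of three carbons. Both members share one nitrile sulfide, benzonitrile sulfide: a phenyl ring on C1, a triple bond from C1 to N2, and S9 on N2, with the positive formal charge on N2 and the negative one on S9. Each alkyne is terminal: C3 bears a hydrogen, and a triple bond joins C3 to C4. In both members two bonds form, C1-C4 and S9-C3, and no bond breaks. C1-N2 and C4-C3, drawn triple in the reactants, stand as ring bonds in the product. The varied group sits directly on C4, an atom that gains a bond; the phenyl ring sits on C1, the other end of that new bond. Each product is an isothiazole, a ring of five atoms with sulfur and nitrogen adjacent. The ring runs C1, N2, S9, C3, C4 and back to C1, with the phenyl ring on C1, a hydrogen on C3, and on C4 the 2-furyl group in the 2-furyl member's product and the cyclopropyl group in the cyclopropyl member's.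

The level and the medium stay the same throughout: B3LYP-D3(BJ)/def2-SVP, in the gas phase; either member's barrier starts from the separated molecules; two barriers that lie 1.0 kcal/mol or less apart count as too close to call; each structure is optimised at B3LYP-D3(BJ)/def2-SVP, and the harmonic frequencies are computed on it at the same level; a free energy here means 298.15 K and an ideal gas at 1 atm for every molecule; the free energy, unlike the electronic energy, counts that two separate molecules give up free motion to reach one saddle point. The 2-furyl member's barrier stands at 6.3 kcal/mol and the cyclopropyl member's at 8.8 kcal/mol in electronic energy: the 2-furyl member has the lower barrier, by 2.5 kcal/mol. The 2-furyl member comes to a barrier of 19.1 kcal/mol in free energy, the cyclopropyl member to one of 21.1 kcal/mol: the 2-furyl member has the lower barrier, by 2.0 kcal/mol. The 2-furyl member's barrier moves by +12.8 kcal/mol from electronic energy to free energy, the cyclopropyl member's by +12.3 kcal/mol; taken as the cyclopropyl member's barrier less the 2-furyl member's, the gap is +2.5 kcal/mol in electronic energy and +2.0 kcal/mol in free energy, a move of 0.5 kcal/mol. Among 343 counted pairs that 273 reactions of the class form, the median size of a barrier's move is 11.8 kcal/mol, that of a gap's move 0.4 kcal/mol; 1.0 kcal/mol or less is the move of eight gaps in ten; counted over the 116 pairs whose gap is called in electronic energy: the same order in free energy in 84, the other order in none, too close to call in 32; this pair is one of those counted. Turning to a further pair of the class, the gap in free energy is usually found within 1.0 kcal/mol of the gap in electronic energy; a barrier by itself moves by 11.8 kcal/mol in the median, at least twice as far as a gap (0.4 kcal/mol); these numbers are on the change of the kind of energy alone, not on how true the harmonic treatment is. This pair's own move of the gap, 0.5 kcal/mol, lies within the 1.0 kcal/mol that covers eight cases of ten; the order of the two holds, with the 2-furyl member the lower in electronic energy as in free energy.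

How often such an estimate holds was counted on some computed cases of the class; for further cases it may hold less often.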